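Faced with `C[CH:8](O)[C:4](N)(ON)[OH:3]`, the forecaster thought of a hydrogen that has to bridge two atoms while these atoms move apart. The drawing itself says what must happen. H3 sits on O3, O3 sits on C4, and C4 is joined to C8. C8-C4 breaks, H3-O3 breaks, C8-H3 forms, and the fragments are `NOC(N)=O` and `CCO`. The four reacting atoms close a ring of four at the saddle point.

How high should the climb be? The forecaster reasoned that a bridging array of this size would be costly in itself. It reasoned that the amino group and the aminooxy group on C4 would support the emerging carbonyl with their lone pairs, and that this would pull the barrier down. The forecaster judged that C8, bearing a hydroxyl and a methyl group, would do nothing to support a carbanion-like centre. The barrier was therefore expected to be high for polar chemistry, yet it was expected to stay below that of an unassisted elimination.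

Where should the hydrogen stand? The forecaster pictured it near the midpoint, and it expected the hydrogen somewhat closer to the oxygen because the bond to oxygen was thought to be the stiffer one. As to the place of the saddle point, the forecaster argued that the carbon-carbon bond would have to stretch before the hydrogen could bridge, while the release of energy would pull the other way. The guessed place was central.

What has to be known before anything else is the geometry. In the reactant the optimised structure has a C8-C4 distance of 1.55 Å at the reactant end of the path, and at the saddle point a C8-C4 distance of 2.33 Å at the transition state. The hydrogen comes next. It starts from an H3-O3 distance of 0.97 Å at the reactant end of the path and stands at an H3-O3 distance of 1.12 Å at the transition state. The forecast of 1.22 Å for H3-O3 came out 0.10 Å too long, which counts as a hit. On the carbon side the calculation finds a C8-H3 distance of 1.63 Å, against a C8-H3 distance of 1.10 Å at the product end of the path. For this new bond, the blind forecast of 1.45 Å for C8-H3 at the transition state came out 0.18 Å too short.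

Lengths alone leave open how far each bond has changed. A convention is needed: the bond orders are of Wiberg's kind, in the IAO basis and the charges are IAO charges. By that count C8-C4 has made 75% of its change in bond order at the transition state, while H3-O3 has made 42% of its change in bond order and C8-H3 has made 28% of its change in bond order. What does that come to overall? On average the three forming and breaking bonds stand at 48% of their change in bond order. On the place of the saddle point along the path, the blind forecast that the transition state would be central holds: the saddle point is central.

Does charge gather on the carbon that receives the hydrogen? C8 carries a charge of 0.06 e on C8 at the reactant end of the path and a charge of -0.24 e on C8 at the transition state. Its former partner C4 has a charge of 0.49 e on C4 at the reactant end of the path and a charge of 0.61 e on C4 at the transition state.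

The energy remains, and a number means nothing until its reference is fixed: barriers are counted from the minimum at the reactant end of the path; unless something else is named they are given in electronic energy, in the gas phase, at B3LYP-D3(BJ)/def2-SVP. The products lie at a reaction energy of -18.4 kcal/mol in electronic energy between the minima at the two ends of the path at B3LYP-D3(BJ)/def2-SVP in the gas phase. The climb to the four-atom ring comes out as a 64.5 kcal/mol barrier in electronic energy above the minimum at the reactant end of the path at B3LYP-D3(BJ)/def2-SVP in the gas phase. Here the blind forecast of 48.0 kcal/mol for the barrier in electronic energy above the minimum at the reactant end of the path at B3LYP-D3(BJ)/def2-SVP in the gas phase came out 16.5 kcal/mol too low.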